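I look at what is drawn: `O=[N+]([O-])c1ccc([S-:7])cc1.C=C[CH2:8][F:1]>>C=C[CH2:8][S:7]c1ccc([N+](=O)[O-])cc1.[F-:1]`. S7 carries the formal negative charge. It sits on a benzene ring, and the ring carbon opposite bears a nitro group. C8 is a methylene carbon. It bears F1, and on its other side stands a vinyl group. Partner A is `O=[N+]([O-])c1ccc([S-:7])cc1`, which bears S7, and partner B is `C=C[CH2:8][F:1]`, which bears F1 and C8. As drawn, from left to right, this step is a bimolecular nucleophilic substitution of an alkyl halide by an anion.

I list the changes. S7-C8 forms. C8-F1 breaks, and F1 leaves as fluoride. That gives me my questions. Does the path stop anywhere on the way? How long are the two bonds at the saddle point? Which of them has come further?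

I take the path itself now. The path runs in one stage. The saddle point shows lengths of 2.51 Å for S7-C8 and 2.04 Å for C8-F1 at the transition state. For scale, I set beside these a C8-F1 distance of 1.43 Å at the reactant end of the path and an S7-C8 distance of 1.84 Å at the product end of the path.

Lengths alone leave me short of an answer, so I turn to bond orders. The bond orders are of Wiberg's kind, in the IAO basis and the charges are IAO charges. The saddle point has S7-C8 with a bond order of 0.39 at the transition state and C8-F1 with a bond order of 0.28. S7-C8 has made 40% of its change in bond order, and C8-F1 has made 66% of its change in bond order. Along the path S7-C8 lags behind C8-F1. Where does that place the saddle point between the two ends? The two forming and breaking bonds have made 53% of their change in bond order on average at the transition state. This is a central transition state.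

Next, which partner gives electrons? I compare the same atoms at two points. S7 holds -0.56 e on S7 at the reactant end of the path and -0.32 e on S7 at the transition state. F1 holds -0.38 e on F1 at the reactant end of the path and -0.77 e on F1 at the transition state. Partner A has given up 0.39 e of charge at the transition state.

I am ready for the energy now. The setting, unless another is named: electronic energy, B3LYP-D3(BJ)/ma-def2-SVP (with p functions on hydrogen), a conductor-like polarizable continuum model of acetonitrile, with a barrier measured from the complex of the two partners; the geometries were optimised in that medium too. How high is the climb? The calculation gives a barrier of 22.9 kcal/mol in electronic energy above the complex of the two partners at B3LYP-D3(BJ)/ma-def2-SVP (with p functions on hydrogen) in a conductor-like polarizable continuum model of acetonitrile.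

What does it cost to bend each partner into its shape at the saddle point? The electronic distortion energy of partner A at B3LYP-D3(BJ)/ma-def2-SVP (with p functions on hydrogen) in a conductor-like polarizable continuum model of acetonitrile, 0.3 kcal/mol, is smaller than that of partner B, 31.9 kcal/mol. Against that cost I set an electronic interaction energy of -14.3 kcal/mol between the two distorted partners at the transition state at B3LYP-D3(BJ)/ma-def2-SVP (with p functions on hydrogen) in a conductor-like polarizable continuum model of acetonitrile.

One question remains. Where does the step end? The path closes with a -0.7 kcal/mol reaction energy in electronic energy between the minima at the two ends of the path at B3LYP-D3(BJ)/ma-def2-SVP (with p functions on hydrogen) in a conductor-like polarizable continuum model of acetonitrile. B3LYP-D3(BJ)/ma-def2-SVP puts this step's barrier too low: on the same geometries ωB97M-V/def2-TZVP gives 30.5 kcal/mol.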